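Start with what the forecaster could see, and what it could not. It had the two drawn molecules, the list of bonds that change, the shape of the saddle point and the method. It had no energy, no length and no bond order. You are in the same position for the next few minutes, so look at the drawings with me.

Partner A is `[CH2:1]=[CH:6][C:9](=[CH2:7])OC`, which bears C1, C6, C7 and C9, and partner B is `O=C/[CH:8]=[CH:5]/C(F)(F)F`, which bears C5 and C8. The whole step is `CO[C:9]([CH:6]=[CH2:1])=[CH2:7].O=C/[CH:8]=[CH:5]/C(F)(F)F>>CO[C:9]1=[CH:6][CH2:1][C@@H:8](C=O)[C@H:5](C(F)(F)F)[CH2:7]1`. What has to happen? C1-C8 forms and C7-C5 forms, and a six-membered carbon ring results. In the drawings C6-C9 rises to a double bond. C1-C6 drops to a single bond, C9-C7 drops to a single bond, and C8-C5 drops to a single bond. The methoxy group stands on C9, the aldehyde group on C8 and the trifluoromethyl group on C5. The reacting atoms form a ring of six atoms at the saddle point, in the exo arrangement, with the aldehyde carbonyl group s-cis to the C8-C5 double bond.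

Now the forecast. The forecaster reasoned that the methoxy oxygen pushes electron density onto C7, the chain end attached to C9. It thought that the aldehyde group depletes C5, and that the trifluoromethyl group adds to this depletion. To the forecaster, C7 and C5 were therefore the richest and the poorest carbon of the two molecules. It expected C7-C5 to be the shorter of the two new contacts at the saddle point, and it expected C1-C8 to be still long there. The forecaster argued that the trifluoromethyl group would resist the approach to C5 even as it activates that carbon, so the barrier should come out in a middle range. It also expected the polarised pairing to put the saddle point early on the path, with the ring not yet closed.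

What does the optimised saddle point look like? Take the contact at the methoxy-side terminus: the structure has a C7-C5 distance of 2.04 Å at the transition state. On this length, the forecast of 2.12 Å for C7-C5 was 0.08 Å too long, which counts as a hit. And the other end of the chain? There you find a C1-C8 distance of 2.66 Å. The forecast of 2.60 Å for C1-C8 was 0.06 Å too short, which counts as a hit. For scale, the finished ring has a C1-C8 distance of 1.55 Å at the product end of the path and a C7-C5 distance of 1.55 Å.

How far along are the bonds themselves? One convention is needed here: by bond order is meant the Wiberg bond order in the IAO basis, by charge the IAO charge, at B3LYP-D3(BJ)/def2-SVP. With that fixed, C7-C5 stands at 48% of its change in bond order at the transition state, and C1-C8 stands at 18% of its change in bond order. You can also ask for a single figure over both, and on average the two forming bonds stand at 33% of their change in bond order. As to where on the path the saddle point lies, the blind forecast that the transition state would be early holds: this is an early transition state.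

How high is the climb? A second convention comes in before any energy: energies are given in free energy (low modes after Grimme, 1 M) at ωB97M-V/def2-TZVP//B3LYP-D3(BJ)/def2-SVP in the gas phase, unless something else is named, and a barrier is counted from the separated molecules. From reactants to product the calculation gives a reaction energy in free energy (low modes after Grimme, 1 M) between the separate, relaxed molecules of the two sides at ωB97M-V/def2-TZVP//B3LYP-D3(BJ)/def2-SVP in the gas phase that comes to -32.1 kcal/mol. For the saddle point it arrives at a barrier in free energy (low modes after Grimme, 1 M) above the separated molecules at ωB97M-V/def2-TZVP//B3LYP-D3(BJ)/def2-SVP in the gas phase that comes to 27.7 kcal/mol. Set against that number, the blind forecast of 24.0 kcal/mol for the barrier in free energy (low modes after Grimme, 1 M) above the separated molecules at ωB97M-V/def2-TZVP//B3LYP-D3(BJ)/def2-SVP in the gas phase was 3.7 kcal/mol too low.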